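Hydrogen member, then bromo member: `[CH:7]#[N+:4][O-:3].N#CC[N:1]=[CH2:5]>>N#CC[N:1]1[CH:7]=[N:4][O:3][CH2:5]1` and `Br[C:7]#[N+:4][O-:3].N#CC[N:1]=[CH2:5]>>N#CC[N:1]1[C:7](Br)=[N:4][O:3][CH2:5]1`.

Taken from left to right as drawn, each of the two reactions is a 1,3-dipolar cycloaddition of a nitrile oxide to an imine.

Same in both members: the left-hand side holds two separate molecules, a nitrile oxide with the chain C7, N4, O3 and an imine with N1 double-bonded to the methylene carbon C5, and the right-hand side holds one molecule with a five-membered ring, N1, C7, N4, O3, C5. Two bonds are new on the right: C7-N1 and O3-C5. No bond is gone outright. C7-N4, triple on the left, is double on the right, and N1-C5 drops to a single bond. The formal charges on N4 and O3 are gone as well. The one group changed sits on C7: a hydrogen in the hydrogen member, a bromine in the bromo member. On the left it stands on the end carbon of the nitrile oxide; on the right, on the ring carbon between N1 and N4. Either way it is on an atom whose bonds change.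

Only the kind of energy changes; level and medium stay B3LYP-D3(BJ)/def2-SVP and the gas phase; lower means further towards the negative; at 1.0 kcal/mol or less apart, two reaction energies are too close to call; a reaction energy is, for both members, the difference between the separate, relaxed molecules of the two sides, left-hand side subtracted from right-hand side; the same structures, optimised at B3LYP-D3(BJ)/def2-SVP, are used for both kinds of energy, and the harmonic frequencies come from that level; free energy is meant at 298.15 K, with each molecule as an ideal gas at 1 atm; two molecules end as one in both reactions: translation and rotation are given up for vibration, a loss of entropy that the free energy counts and the electronic energy does not.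

Taken in electronic energy, the reaction energy is -40.0 kcal/mol in the hydrogen member's case and -44.2 kcal/mol in the bromo member's: a difference of 4.2 kcal/mol, and the bromo member lies lower.

In free energy, -23.3 kcal/mol is computed as the reaction energy of the hydrogen member, -27.7 kcal/mol as that of the bromo member; the two differ by 4.4 kcal/mol, with the bromo member the lower.

Subtracting the hydrogen member's reaction energy from the bromo member's gives the energy of a formal exchange: the bromo member's reaction forwards, the hydrogen member's backwards.

Between electronic energy and free energy the shifts in reaction energy are +16.7 kcal/mol for the hydrogen member, +16.5 kcal/mol for the bromo member; the difference between the two changes by 0.2 kcal/mol, from -4.2 kcal/mol to -4.4 kcal/mol.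

From 67 reactions of this class 81 pairs were formed and counted: the median sizes are 17.3 kcal/mol for the shift of a reaction energy and 0.8 kcal/mol for the change of a difference; in eight pairs out of ten the change stays at 1.7 kcal/mol or less; a lower member is named in electronic energy in 67 pairs; in free energy that member stays lower in 58, gives way in none, and the call is too close in 9; this pair was itself counted for the class.

For a pair of the class that was not counted, take the difference as it stands in electronic energy and use that value in free energy: eight pairs out of ten stay within 1.7 kcal/mol; in 58 of the 67 ranked pairs the lower member stays the same; for a single reaction energy the median shift is 17.3 kcal/mol: at least twice a difference's 0.8 kcal/mol; the 1.7 kcal/mol reflects how the differences scatter, not how accurate the harmonic treatment is.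

In this pair the difference changes by 0.2 kcal/mol, within the rule's 1.7 kcal/mol; the bromo member stays the lower member, in electronic energy and in free energy.

How often such an estimate holds was counted on some computed cases of the class; for further cases it may hold less often.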